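Bonds to break in `O=[C:2]1[CH2:5][C@H:7](c2ccncc2)[O:4]1>>O=[C:2]=[O:4].c1cc([CH:7]=[CH2:5])ccn1`: C5-C2 and C7-O4, which sit on opposite edges of the ring, and no connection forms between atoms that were not already joined.

The reactant is a four-membered cyclic ester with a pyridine ring as its one carbon substituent. In the ring, C2 is the carbonyl carbon, carrying the exocyclic oxygen and joined to the ring oxygen O4 and to C5. C5 is a plain methylene with two hydrogens and no substituent. C7 closes the ring between C5 and O4, and it carries one hydrogen and the pyridine ring, which is attached through the carbon opposite its nitrogen. C7 is a stereocentre as drawn.

Once both ring bonds are gone, the molecule has come apart into two products. One is carbon dioxide, where O4-C2 rises to a double bond and C2 now bears two double-bonded oxygens. The other is a vinyl-substituted pyridine, where C5-C7 rises to a double bond, C5 is now a terminal methylene and C7 is no longer a stereocentre.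

Of this reaction's class 33 reactions are computed by us and summarised on a card (the numbers of one class's reactions, counted together); each is, as drawn, a loss of carbon dioxide from a beta-lactone ([2+2] cycloreversion to an alkene); without exception they start from a 4,4-disubstituted, 3-substituted, 4-substituted or 3,3,4-trisubstituted beta-lactone. All energies here are electronic, at ωB97M-V/def2-TZVP//B3LYP-D3(BJ)/def2-SVP in the gas phase, and a barrier is measured from the minimum at the reactant end of the path. Eight of ten barriers of the card lie between 34.9 kcal/mol and 47.1 kcal/mol; the median is 41.7 kcal/mol. On its own members, one left out at a time, the card's estimate errs by 3.9 kcal/mol on the mean and stays within two kcal/mol for 21% of them. Without this reaction in the count the card's median, its estimate, is 41.4 kcal/mol. 42.0 kcal/mol is the barrier from this reaction's own calculation. Held against the range that eight in ten of the card's barriers fill, this barrier lies inside it. At 0.6 kcal/mol too low, the estimate's miss is smaller than the card's mean error of 3.9 kcal/mol. At the saddle point, the card has C5-C2 between 1.68 Å and 1.75 Å in eight of ten reactions and estimates 1.73 Å; calculated: 1.75 Å; the card has C7-O4 between 2.19 Å and 2.30 Å in eight of ten reactions and estimates 2.23 Å; calculated: 2.20 Å.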